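In `N=[C:9]=[NH:5].C[C:8](=[O:6])[OH:3]>>C[C:8]([O:6][C:9](=N)[NH2:5])=[O:3]`, the bonds to be made are N5-H3 and C9-O6, and the bond to be broken is O3-H3. As drawn, from left to right, this step is an addition of a carboxylic acid to a carbodiimide over a ring of six, giving the O-acylisourea. The molecule `N=[C:9]=[NH:5]` is the parent carbodiimide: C9 carries nothing but its two nitrogens, each by a double bond, and each nitrogen, N5 among them, carries one hydrogen. The molecule `C[C:8](=[O:6])[OH:3]` is acetic acid: C8 carries a methyl group, the carbonyl oxygen O6 and the hydroxyl oxygen O3, which holds H3. The new bond at C9 goes to O6, the oxygen with no hydrogen on it, and H3 passes from O3 to N5, which carries two hydrogens in `C[C:8](=[O:3])[O:6][C:9](=N)[NH2:5]`. O6-C8 drops to a single bond, C8-O3 rises to a double bond, and N5-C9 drops to a single bond. No structure was relaxed in a solvent model: each such model acts on the gas-phase geometries as they are; each barrier stands above the separated molecules; all barriers rest on electronic energies from B3LYP-D3(BJ)/def2-SVP. The barrier of this step is 9.4 kcal/mol in a conductor-like polarizable continuum model of acetonitrile, 10.1 kcal/mol in the SMD (solvation model based on density) continuum model of acetonitrile: the change of model shifts the barrier by +0.7 kcal/mol. Across the 47 steps counted in this class, the median shift of the barrier is +0.9 kcal/mol; eight of ten lie between +0.6 kcal/mol and +1.2 kcal/mol; this step, itself counted, lies within that span. Should a further step of the class come up, its barrier in the conductor-like model of acetonitrile plus 0.9 kcal/mol stands for the one in the SMD model of acetonitrile; the margin that goes with the estimate is 0.3 kcal/mol (so far does the span reach from its median); such a margin leaves each model's own error aside. On the present step 9.4 kcal/mol plus 0.9 kcal/mol comes out at 10.3 kcal/mol; in the SMD model of acetonitrile the calculation finds 10.1 kcal/mol; the two lie 0.2 kcal/mol apart, inside the margin; the barrier in the conductor-like model of acetonitrile, left as it is, lies 0.7 kcal/mol from the value computed in the SMD model of acetonitrile. On the same geometries the more reliable ωB97M-V/def2-TZVP puts this step's gas-phase barrier 6.7 kcal/mol higher than B3LYP-D3(BJ)/def2-SVP does.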